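Across `C[C:6]1(C)[CH:3]=[CH:8][CH:1]=[C:4](C=O)[S:2]1>>C[C:6](C)=[CH:3]/[CH:8]=[CH:1]\[C:4](C=O)=[S:2]`, one bond has to break, S2-C6, and the drawing shows none that forms. The reactant is a six-membered ring of S2, C4, C1, C8, C3 and C6, with two methyl groups on C6 and the aldehyde group on C4. Along the opened chain, S2-C4, C6-C3 and C8-C1 each rise to a double bond, while C3-C8 and C1-C4 each drop to a single bond. The step drawn here, read from left to right, is a six-electron ring opening of a 2H-thiopyran, in which the bond from sulfur to the saturated ring carbon breaks, to an open-chain thiocarbonyl compound with a cis middle double bond.

The saddle point and the minima on both sides of it were optimised at B3LYP-D3(BJ)/def2-SVP, and each further level is a single point on those structures. What does it cost to reach the saddle point from the closed ring, and what separates the open chain from that ring? How far do those numbers differ from one level to the next?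

The setting, unless another is named: electronic energy, B3LYP-D3(BJ)/def2-SVP, the gas phase, with a barrier measured from the reactant at its lowest located minimum. The opening of the ring comes with a 23.8 kcal/mol barrier above the reactant at its lowest located minimum, in electronic energy at B3LYP-D3(BJ)/def2-SVP in the gas phase. The calculation pairs this with a 13.5 kcal/mol reaction energy between the reactant and the product, each at its lowest located minimum, in electronic energy at B3LYP-D3(BJ)/def2-SVP in the gas phase.

Next comes a single point that keeps the functional of the optimisation and changes the basis set. For the same saddle point, this single point gives a 23.7 kcal/mol barrier above the reactant at its lowest located minimum, in electronic energy at B3LYP-D3(BJ)/6-31G(d)//B3LYP-D3(BJ)/def2-SVP in the gas phase. The closed ring and the open chain are separated by a 13.2 kcal/mol reaction energy between the reactant and the product, each at its lowest located minimum, in electronic energy at B3LYP-D3(BJ)/6-31G(d)//B3LYP-D3(BJ)/def2-SVP in the gas phase. Set against B3LYP-D3(BJ)/def2-SVP, B3LYP-D3(BJ)/6-31G(d)//B3LYP-D3(BJ)/def2-SVP moves the barrier, counted from the reactant at its lowest located minimum, by 0.1 kcal/mol: the two values count as about the same; both barriers are in electronic energy in the gas phase.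

One further single point remains, and it changes both the functional and the basis set. What does the step cost there? The saddle point stands at a 29.1 kcal/mol barrier above the reactant at its lowest located minimum, in electronic energy at ωB97X-D/6-311+G(d,p)//B3LYP-D3(BJ)/def2-SVP in the gas phase. For the open chain, the calculation finds a 17.5 kcal/mol reaction energy between the reactant and the product, each at its lowest located minimum, in electronic energy at ωB97X-D/6-311+G(d,p)//B3LYP-D3(BJ)/def2-SVP in the gas phase. Set against B3LYP-D3(BJ)/def2-SVP, ωB97X-D/6-311+G(d,p)//B3LYP-D3(BJ)/def2-SVP raises the barrier, counted from the reactant at its lowest located minimum, by 5.3 kcal/mol; both barriers are in electronic energy in the gas phase.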